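The bonds at stake in `CN=[C:8]=[N:7]C.COc1ccc([C:3](=[O:6])[OH:9])cc1>>C/N=[C:8](/[NH:7]C)[O:6][C:3](c1ccc(OC)cc1)=[O:9]` are these: N7-H9 forms, C8-O6 forms and O9-H9 breaks.

As drawn, from left to right, this step is an addition of a carboxylic acid to a carbodiimide over a ring of six, giving the O-acylisourea.

Two molecules stand on the left. The carbodiimide `CN=[C:8]=[N:7]C` has one carbon, C8, double-bonded to two nitrogens, and each nitrogen carries a methyl group; N7 is one of these nitrogens, and the other has no label. The acid `COc1ccc([C:3](=[O:6])[OH:9])cc1` is a benzoic acid with a methoxy group on the ring carbon opposite the acid group. Its acid carbon, C3, is attached to the benzene ring and carries two oxygens: O6, drawn as the carbonyl oxygen, and O9, the hydroxyl oxygen, which holds H9.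

One molecule stands on the right, `C/N=[C:8](/[NH:7]C)[O:6][C:3](=[O:9])c1ccc(OC)cc1`. H9 passes from O9 to N7: the bond O9-H9 is lost, and N7-H9 is a new bond. C8-O6 forms and links the acid's former carbonyl oxygen to the carbodiimide carbon. N7-C8 drops to a single bond. O6-C3 drops to a single bond as well, and C3-O9 rises to a double bond. O9 is now the carbonyl oxygen, and O6 bridges C3 and C8. In the product, C8 has three neighbours and no hydrogen: N7, O6 and the unlabelled nitrogen, to which it is double-bonded. N7 carries its methyl group, the former H9 and C8. C3 carries the benzene ring, O6 and O9.

Each reaction energy is taken between the separate, relaxed molecules of the two sides; electronic energies in the gas phase are used throughout; one set of geometries, optimised at B3LYP-D3(BJ)/def2-SVP, serves both levels. This step's reaction energy is -18.1 kcal/mol at M06-2X/def2-TZVP and -19.2 kcal/mol at ωB97M-V/def2-TZVP: a shift of -1.1 kcal/mol. For this class (49 counted steps), the median shift is -1.0 kcal/mol and eight of ten fall between -1.3 kcal/mol and -0.8 kcal/mol; this step, one of those counted, lies inside that span. With a further step of this class in hand, the estimate of the reaction energy at ωB97M-V/def2-TZVP is the value at M06-2X/def2-TZVP less 1.0 kcal/mol, with a margin of 0.3 kcal/mol, that span's farthest reach from its median; what the margin covers is the shift's spread among the counted steps, not the error of either level. This step by the rule: -18.1 kcal/mol less 1.0 kcal/mol comes to -19.1 kcal/mol, where ωB97M-V/def2-TZVP gives -19.2 kcal/mol; 0.1 kcal/mol apart, inside the margin.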